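The reaction as drawn is `c1n(CC)c2ccnc(c2c(=O)c1-c1ccc(cc1)F)Nc1ccc(c(F)c1)Oc1[c:8]c(ncc1)N(C[CH:2]=[CH2:9])C(C1CC1)=O>>c1(Oc2ccc(cc2F)Nc2nccc3c2c(=O)c(-c2ccc(cc2)F)cn3CC)ccnc2N(C(=O)C3CC3)C[C@H:2]([CH2:9])[c:8]12`. In the reactant, C8 is a pyridine ring carbon that carries the radical. One ring neighbour of C8 bears the ether oxygen. The other bears the amide nitrogen, which also holds the cyclopropyl carbonyl group and the allyl arm. C2 is the inner alkene carbon of that arm, and C9 is its terminal methylene. Between the drawn structures, C2-C8 forms and C9-C2 falls to a single bond. In the product, C9 is a methylene radical on C2.

The drawing shows a five-membered ring closure by an aryl radical onto an allyl group.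

The forecaster reasoned that an aryl radical would be very reactive and would make a strong new bond. It expected a very fast closure, with the short tether and the turn of the allyl arm adding some cost to the barrier. It also expected an early transition state, with the forming bond long and somewhat compressed by the tether.

How far apart are the two reacting carbons at the saddle point? The computed structure shows C2-C8 at 2.32 Å in the transition structure. The forecast of 2.32 Å for C2-C8 was right to the printed digit. In the product, the new bond stands as C2-C8 at 1.51 Å in the path's last minimum. The alkene bond shows C9-C2 measuring 1.32 Å at the start of the path, C9-C2 at 1.34 Å at the saddle and C9-C2 at 1.48 Å at the path's product end.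

How high is the climb?

The origin of the structures and energies is a neural network potential, OrbMol v2. The scale is gas-phase electronic energy, from the path's first minimum. The computation yields a barrier of 1.4 kcal/mol. The blind forecast of 5.5 kcal/mol for the barrier came out 4.1 kcal/mol too high. On the product side stands a -34.9 kcal/mol reaction energy, from the first minimum to the last. One starting conformer stands behind the barrier. The potential imitates ωB97M-V in def2-TZVPD.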